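Notes to self, for when I come back to this one. Start at the reactant end of the path, where every bond still stands as drawn: `C/[N+:5]([O-:1])=[CH:8]/c1cccc([N+](=O)[O-])c1.[CH2:6]=[S:2]>>C[N:5]1[O:1][CH2:6][S:2][C@H:8]1c1cccc([N+](=O)[O-])c1`.

The step drawn here, read from left to right, is a 1,3-dipolar cycloaddition of a nitrone to a thiocarbonyl group.

Take the two partners one at a time. On the left stands `C/[N+:5]([O-:1])=[CH:8]/c1cccc([N+](=O)[O-])c1`. N5 carries a methyl group, O1 and a double bond to C8; it bears the formal positive charge, and O1 bears the formal negative one. C8 carries one hydrogen and a benzene ring with a nitro group meta to the point of attachment. The other partner is `[CH2:6]=[S:2]`: a methylene end, C6, joined by a double bond to S2. Both partners are neutral overall.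

On the right stands `C[N:5]1[O:1][CH2:6][S:2][C@H:8]1c1cccc([N+](=O)[O-])c1`. Walk round its ring: N5, O1, C6, S2, C8 and back to N5, five atoms, with the aryl group on C8 and the methyl group on N5. The formal charges on N5 and O1 are gone there. S2 is now bonded to C6 and C8, and O1 to N5 and C6. Every atom on the left reappears on the right, so nothing is lost along the way.

So two new bonds have to appear. C8-S2 is a new bond, joining the carbon of the nitrone to sulfur. O1-C6 is a new bond, joining the oxygen to the methylene carbon. C8-N5 drops to a single bond. S2-C6 drops to a single bond.

Two things to fix before following the path. For the energies, unless something else is named, barriers are counted from the complex of the two partners and given in electronic energy, in the gas phase, at B3LYP-D3(BJ)/def2-SVP. Bond orders are Wiberg bond orders in the IAO basis.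

Now walk the path from the reactant end. Where does the transition state lie? 39% of the stretch of the path in which the bonds change lies before the transition state. Now C8 and S2, and O1 and C6: once 39% of the stretch of the path in which the bonds change lies behind, the electronic energy at B3LYP-D3(BJ)/def2-SVP in the gas phase has come to 3.2 kcal/mol above the complex of the two partners; C8-S2 measures 2.58 Å (bond order 0.27), O1-C6 measures 1.95 Å (0.44).

How high does the path climb? The calculation finds a barrier of 3.2 kcal/mol in electronic energy above the complex of the two partners at B3LYP-D3(BJ)/def2-SVP in the gas phase. Beside it stands a barrier of 4.1 kcal/mol in electronic energy above the complex of the two partners at ωB97M-V/def2-TZVP//B3LYP-D3(BJ)/def2-SVP in the gas phase.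

How far have the forming bonds come at the transition state? At the transition state the two forming bonds stand, on average, at 33% of their change in bond order; under 40% counts as early and over 60% as late, so it is early; the per cent of the stretch measures something else, the place on the way. Along the path the bonds change in one stage.

Then C8-S2 and O1-C6 once more: once 98% of the stretch of the path in which the bonds change lies behind, the electronic energy at B3LYP-D3(BJ)/def2-SVP in the gas phase has come to 13.2 kcal/mol below the complex of the two partners; C8-S2 measures 1.97 Å (bond order 0.84), O1-C6 measures 1.45 Å (0.93). Note: the point at 98% of that stretch is not the path's end: its energy stands 2.3 kcal/mol above the minimum at the product end of the path. The calculation gives a reaction energy of -15.5 kcal/mol in electronic energy between the minima at the two ends of the path at B3LYP-D3(BJ)/def2-SVP in the gas phase.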